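Here is today's step: `CC(C)(C)[C:1]([CH:5]=[CH2:3])=[CH2:6].FC[CH:9]=[O:7]>>CC(C)(C)[C:1]1=[CH:5][CH2:3][C@@H:9](CF)[O:7][CH2:6]1`. The forecaster's first thought was that the carbonyl group of the aldehyde would react only reluctantly. As drawn, from left to right, this step is a hetero-Diels-Alder reaction of a diene with a heterodienophile. Partner A is `[CH2:3]=[CH:5][C:1](=[CH2:6])C(C)(C)C`, which bears C1, C3, C5 and C6, and partner B is `[O:7]=[CH:9]CF`, which bears O7 and C9.

Read the drawing with me. A tert-butyl group stands on C1, and a fluoromethyl group stands on C9. Which bonds must change? C3-C9 forms and C6-O7 forms, so a ring of six atoms closes. C5-C1 rises to a double bond. C3-C5 drops to a single bond, C1-C6 drops to a single bond and C9-O7 drops to a single bond.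

Now go back to the forecaster's desk. What would you say about the barrier? The forecaster reasoned that the fluoromethyl group would lower the unoccupied orbital of the carbonyl and would help the reaction along. It reasoned that the carbonyl would still be a mediocre reaction partner. The forecaster concluded that a thermal reaction of this kind without a catalyst should be anything but fast. And the two new bonds? The forecaster expected C3-C9 to be the advanced one because C9 would be the electrophilic site. It reasoned that oxygen would be the less willing partner and that C6-O7 would stay long. The forecaster concluded that the transition state should lie in the middle of the path because the reaction should release energy and the new carbon-carbon bond should be well formed while the new carbon-oxygen bond would have barely begun.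

Now turn to the calculation. Before any energy, one convention: unless the sentence names something else, read every energy as electronic energy at ωB97M-V/def2-TZVP on geometries from B3LYP-D3(BJ)/def2-SVP in the gas phase and every barrier as measured from the separated molecules. The path runs in one stage. How high is the climb? A first figure is a barrier that comes to 13.2 kcal/mol above the separated molecules, in electronic energy at B3LYP-D3(BJ)/def2-SVP in the gas phase. The figure for the convention you just heard is a barrier that comes to 20.5 kcal/mol above the separated molecules, in electronic energy at ωB97M-V/def2-TZVP//B3LYP-D3(BJ)/def2-SVP in the gas phase. The blind forecast of 23.0 kcal/mol for the barrier in electronic energy above the separated molecules at ωB97M-V/def2-TZVP//B3LYP-D3(BJ)/def2-SVP in the gas phase came out 2.5 kcal/mol too high. And the step as a whole? It comes with a reaction energy that comes to -32.7 kcal/mol between the separate, relaxed molecules of the two sides, in electronic energy at ωB97M-V/def2-TZVP//B3LYP-D3(BJ)/def2-SVP in the gas phase.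

What does bending the two partners cost? The electronic distortion energy of partner B at B3LYP-D3(BJ)/def2-SVP in the gas phase, 14.2 kcal/mol, is smaller than that of partner A, 22.3 kcal/mol. Beside that stands an electronic interaction energy of -23.4 kcal/mol between the two distorted partners at the transition state at B3LYP-D3(BJ)/def2-SVP in the gas phase. Which orbital pair is the closer one? The gap from the HOMO of partner B to the LUMO of partner A at B3LYP-D3(BJ)/def2-SVP, 6.9 eV, is larger than the gap from the HOMO of partner A to the LUMO of partner B at B3LYP-D3(BJ)/def2-SVP, 5.1 eV.

Now the geometry, one new bond at a time. For the carbon-carbon bond, the structures give C3-C9 at 1.54 Å at the product end of the path and C3-C9 at 2.02 Å at the transition state. The forecast of 2.10 Å for C3-C9 came out 0.08 Å too long, which counts as a hit. Turn to the carbon-oxygen bond and you read C6-O7 at 1.42 Å at the product end of the path and C6-O7 at 2.07 Å at the transition state. The forecast of 2.50 Å for C6-O7 came out 0.43 Å too long.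

How much charge moves between the partners? One note first: the charges are IAO charges and the bond orders are of Wiberg's kind, in the IAO basis, at B3LYP-D3(BJ)/def2-SVP. Partner A has given up 0.23 e of charge at the transition state, and partner B has taken up 0.23 e of charge at the transition state. Among the bonds whose order changes, you find a bond order of 1.38 for C5-C1 at the transition state, a bond order of 1.42 for C3-C5 and a bond order of 1.47 for C1-C6. The carbonyl side has a bond order of 1.44 for C9-O7. The two forming bonds show a bond order of 0.47 for C3-C9 and a bond order of 0.33 for C6-O7. How far have they come? C3-C9 has covered 48% of the way to its product bond order, and C6-O7 has covered 35% of the way to its product bond order. The two forming bonds have made 41% of their change in bond order on average. On the position of this saddle point along the path, the blind forecast that the transition state would be central holds: this is a central transition state.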